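Notes to self, reactant first: `C[C@@H:2]([C:8](=O)[N:4]=[N+:6]=[N-:1])C(C)(C)C`. C2 carries a methyl group, a tert-butyl group and one hydrogen, and its fourth bond goes to the carbonyl carbon C8. Those three substituents are the whole surroundings of C2 as drawn, and C2 is a stereocentre. C8 holds the carbonyl oxygen and, on its other side, N4, the inner end of a chain of three nitrogens. The chain runs N4, N6, N1. N6 has the formal plus charge and N1 the formal minus charge, and both links in the chain are drawn as double bonds.

Labelled, the whole step looks like this: `CC(C)(C)[C@@H:2](C)[C:8](=O)[N:4]=[N+:6]=[N-:1]>>CC(C)(C)[C@@H:2](C)[N:4]=[C:8]=O.[N:6]#[N:1]`. C2-C8 breaks, C2-N4 forms and N4-N6 breaks in the same step. Put plainly, the carbon bearing the methyl and tert-butyl groups moves from C8 over to N4, and the two outer nitrogens leave. C8-N4 rises to a double bond. The N6 and N1 pair goes off as a separate molecule, dinitrogen, `N#N`, drawn with a triple bond.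

The other product is the isocyanate `C[C@@H:2]([N:4]=[C:8]=O)C(C)(C)C`. Its chain reads C2, N4, C8, oxygen, with N4 now the atom between the two carbons and the carbonyl oxygen still on C8. The methyl group, the tert-butyl group and the hydrogen all stay on C2, so none of the three substituents changes its neighbour. C2 is still a stereocentre in the drawing of the product, with N4 in the position that C8 held in the reactant.

This reaction's class has a card, which rests on 34 reactions of our own computing; each is, as drawn, a Curtius rearrangement, and has a path that joins its two ends; all of them start from an acyl azide in which a secondary carbon shifts (Curtius). Energies are electronic energies at ωB97M-V/def2-TZVP//B3LYP-D3(BJ)/def2-SVP in the gas phase; a barrier counts from the minimum at the reactant end of the path. Eight of ten barriers of the card lie between 25.7 kcal/mol and 29.6 kcal/mol; the median is 26.5 kcal/mol. How far such an estimate carries, the members show: left out in turn and given the median of the others, they are missed by 1.1 kcal/mol on the mean; for 79% of them the estimate lies within two kcal/mol. For this reaction the estimate, the median of the other members, is 26.6 kcal/mol. The barrier from the calculation itself is 26.0 kcal/mol. That lies inside the span of the card's middle eight tenths. The estimate is 0.6 kcal/mol too high; this miss is about as large as the card's mean error, 1.1 kcal/mol. At the saddle point, for C2-N4 eight of ten of the card's reactions have 2.19 Å to 2.26 Å, the card estimates 2.20 Å, and the calculation gives 2.19 Å; for C2-C8 eight of ten of the card's reactions have 1.60 Å to 1.64 Å, the card estimates 1.60 Å, and the calculation gives 1.60 Å; for N4-N6 eight of ten of the card's reactions have 1.75 Å to 1.81 Å, the card estimates 1.79 Å, and the calculation gives 1.80 Å. The saddle point is early, judged by how far the bond changes have come.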